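Bonds to keep track of in `FC(F)c1cc[c:5]([O:8]/[CH:3]=[N:9]/c2ccccc2)cc1>>FC(F)c1cc[c:5]([N:9](c2ccccc2)[CH:3]=[O:8])cc1`: C5-N9 forms and C5-O8 breaks. Those are the two places where an atom changes its partner outright. On the left stands an aryl formimidate, a neutral molecule with no formal charge anywhere. On the right stands a formamide, also neutral, whose nitrogen carries two aryl rings and the formyl carbon.

The step drawn here, read from left to right, is a Chapman rearrangement.

Now the step atom by atom, from the drawn structures. C5 is a carbon of a benzene ring, and the whole ring travels with it from oxygen to nitrogen. On the left, C5 is bonded to O8. On the right, C5 is bonded to N9. The chain of O8, C3 and N9 stays connected on both sides, so C5 moves from one end of that chain to the other. Within the chain, the bonds swap character. C3-N9 drops to a single bond. O8-C3 rises to a double bond. The left side thus has a carbon-nitrogen double bond, and the right side has a carbonyl group.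

What sits on the reacting atoms, as drawn? C3 bears one hydrogen, and it keeps that hydrogen along with its bonds to O8 and N9. That central carbon has no other substituent. O8 has two neighbours on the left, C3 and C5, and one on the right, C3. N9 bears an unsubstituted phenyl group on both sides, so its neighbours are C3 and the phenyl carbon on the left, and those two plus C5 on the right. The two ring positions next to C5 carry only hydrogen. The one substituent on the migrating ring is a difluoromethyl group, on the ring carbon opposite C5. That group and the phenyl group on N9 take no part in the bond changes. Every other bond is drawn the same on both sides.

Energies are electronic, at B3LYP-D3(BJ)/def2-SVP in the gas phase, counted from the minimum at the reactant end of the path; how far a bond has come means the share made of its change in Wiberg bond order between the path's two ends. This step's barrier is 43.7 kcal/mol and its reaction energy -17.9 kcal/mol. The saddle point has C5-N9 at 1.86 Å (bond order 0.50) and C5-O8 at 1.74 Å (bond order 0.54). On the mean the two forming and breaking bonds have come 47% of their way at the saddle point; the 111 steps of its class computed alike show a median of 46%, eight of ten between 45% and 47%: this step lies at the upper edge of that span, within a point of its end. Up to a reaction energy of -18.7 kcal/mol, their median, these steps make up the more downhill half, with saddle points at a median of 46%; the other half at 46%: within a point of each other: in this class the two halves do not part; this step is of the less downhill half. Three classes, computed alike and ordered by their median reaction energies, each with that median and, behind it, the median of how far the bonds have come at its saddle points: a gas-phase shift of a hydrogen from oxygen to silicon within the Lewis adduct of a silylene with a single water or alcohol molecule, the second half of the insertion into the O-H bond, 39 steps: -55.9 kcal/mol, 60%; this step's class, 111 steps: -18.7 kcal/mol, 46%; a cheletropic loss of sulfur dioxide from a 3-sulfolene to a diene, 485 steps: +1.0 kcal/mol, 54%. In this step's class the bonds have come within one point of the class's median in eight of ten or more of the steps: so much to allow for on a next step of the class. At the more reliable ωB97M-V/def2-TZVP the median reaction energy for the cheletropic loss of sulfur dioxide from a 3-sulfolene to a diene would be about +14 kcal/mol in place of +1.0 kcal/mol.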